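`N#C[C:5]([CH:9]=[CH2:1])=[CH2:7].C[C:3](c1ccccc1)=[S:2]>>C[C@@:3]1(c2ccccc2)[CH2:1][CH:9]=[C:5](C#N)[CH2:7][S:2]1`

`O=C[C:5]([CH:9]=[CH2:1])=[CH2:7].C[C:3](c1ccccc1)=[S:2]>>C[C@:3]1(c2ccccc2)[CH2:1][CH:9]=[C:5](C=O)[CH2:7][S:2]1`

One class holds both reactions shown: taken from left to right as drawn, either one is a hetero-Diels-Alder reaction of a diene with a thiocarbonyl compound.

The single change between the two reactions is the group on C5: a cyano group in the cyano member, a formyl group in the formyl member. On the left-hand side of each reaction stand two separate molecules. One is an open-chain diene whose four carbons run C7, C5, C9, C1, with double bonds at C5-C7 and C1-C9. The other, the same molecule in both members, is a thiocarbonyl compound: C3 carries a methyl group and a phenyl group and is double-bonded to S2. On the right-hand side of each reaction stands one molecule, a six-membered ring closed through S2, C3, C1, C9, C5 and C7 in that sequence. Two bonds form: C1-C3 joins an end carbon of the diene to the thiocarbonyl carbon, and C7-S2 joins the other end carbon to sulfur. C1-C9 drops to a single bond, C5-C7 drops to a single bond, and C3-S2 drops to a single bond, while C9-C5 rises to a double bond. No atom of the changed group is among those whose bonds change. On both sides that group sits directly on C5, itself an atom whose bonds change: C5 is bonded to C7 and to C9, and it stands two bonds from C1.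

The four numbers rest on the structures optimised at B3LYP-D3(BJ)/def2-SVP, on which the harmonic frequencies are computed at the same level; lower means more negative or less positive, and a lower member is named only where the two differ by more than 1.0 kcal/mol; the four reaction energies are computed at B3LYP-D3(BJ)/def2-SVP for the gas phase; one definition serves both members: right-hand side less left-hand side, taken between the separate, relaxed molecules of the two sides; the zero-point-corrected energy of a molecule is its electronic energy together with what its harmonic vibrations hold at absolute zero.

In electronic energy, -36.6 kcal/mol is computed as the reaction energy of the cyano member, -39.1 kcal/mol as that of the formyl member: the formyl member is lower in reaction energy by 2.5 kcal/mol.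

The reaction energies in the zero-point-corrected energy are -32.7 kcal/mol (the cyano member) and -35.4 kcal/mol (the formyl member): a difference of 2.7 kcal/mol, and the formyl member lies lower.

The formyl member's reaction energy less the cyano member's equals the energy of an exchange on paper, in which the formyl member's reaction runs forwards and the cyano member's backwards.

The cyano member's reaction energy shifts by +3.9 kcal/mol between electronic energy and the zero-point-corrected energy; the formyl member's shifts by +3.7 kcal/mol: the difference goes from -2.5 kcal/mol to -2.7 kcal/mol, a change of 0.2 kcal/mol.

From 54 reactions of this class 32 pairs were formed and counted: 0.2 kcal/mol is the median size of a difference's change, 3.8 kcal/mol that of a reaction energy's shift; in eight pairs out of ten the change is 0.4 kcal/mol or less; a lower member can be named in electronic energy in 26 pairs: in the zero-point-corrected energy the same member is lower in 26, the other in none, and the call is too close in none; the pairs counted for the class include this pair.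

For one more pair from the class, take the difference as it stands in electronic energy and use that value in the zero-point-corrected energy: eight pairs out of ten stay within 0.4 kcal/mol; the ranking is kept in 26 of 26 ranked pairs; single reaction energies are shifted at least twice as much, 3.8 kcal/mol against 0.2 kcal/mol in the median; the 0.4 kcal/mol reflects how the differences scatter, not how accurate the harmonic treatment is.

This pair's own difference changes by 0.2 kcal/mol between the two settings, within the rule's 0.4 kcal/mol; the formyl member stays the lower member, in electronic energy and in the zero-point-corrected energy.

How often such an estimate holds was counted on some computed cases of the class; for further cases it may hold less often.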